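Two reactions stand side by side: the nitro member, `O=[N+]([O-])[C:5]1=[CH:7]CCC1.CC(C)[C:4](=[O:10])[O:8][OH:1]>>O=[N+]([O-])[C@:5]12CCC[C@H:7]1[O:1]2.CC(C)[C:4]([OH:10])=[O:8]`, and the fluoro member, `F[C:5]1=[CH:7]CCC1.CC(C)[C:4](=[O:10])[O:8][OH:1]>>F[C@@:5]12CCC[C@@H:7]1[O:1]2.CC(C)[C:4]([OH:10])=[O:8]`.

As drawn, from left to right, either reaction is an epoxidation of an alkene by a peracid (the Prilezhaev reaction).

What stays the same in both reactions is the peracid and the carbon frame of the alkene. The peracid carries an isopropyl group on its carbonyl carbon C4; C4 has a double bond to O10 and a single bond to O8, O8 is bonded to O1, and O1 bears the hydrogen H1. The alkene is a five-membered carbocycle with its double bond between C5 and C7, and three methylene groups close the ring. C7 bears one hydrogen. The bond changes are shared as well. C5-O1 forms and C7-O1 forms, O1-O8 breaks and O1-H1 breaks, and H1-O10 forms. C5-C7 drops to a single bond, C4-O10 drops to a single bond, and O8-C4 rises to a double bond.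

One group differs. The nitro member has a nitro group on C5, and the fluoro member has a fluorine atom there. C5 is an alkene carbon and one of the two atoms that bond to O1: the group stands directly on a reacting atom, and it remains on C5 in the product.

Each reaction gives two products. One is an epoxide: C5, C7 and O1 make a three-membered ring that shares C5 and C7 with the five-membered carbocycle. The other, identical for both members, is the carboxylic acid with the isopropyl group on C4 and the former H1 on O10.

The geometries come from the gas phase for both media; the kind of energy and the level stay the same throughout: electronic energy, at B3LYP-D3(BJ)/def2-SVP; two barriers that lie 1.0 kcal/mol or less apart count as too close to call; a barrier means, for both members, the height above the separated molecules.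

For the nitro member the barrier in the gas phase is 13.4 kcal/mol, for the fluoro member it is 9.1 kcal/mol; the fluoro member's is the lower by 4.3 kcal/mol.

In a conductor-like polarizable continuum model of acetonitrile the calculation gives 13.2 kcal/mol for the nitro member and 6.7 kcal/mol for the fluoro member: the fluoro member has the lower barrier, by 6.5 kcal/mol.

With the change of medium the nitro member's barrier moves by -0.2 kcal/mol and the fluoro member's by -2.4 kcal/mol; the fluoro member's barrier less the nitro member's makes a gap of -4.3 kcal/mol before the change and of -6.5 kcal/mol after, a move of 2.2 kcal/mol.

Among 539 counted pairs that 397 reactions of the class form, a barrier's move has a median size of 1.7 kcal/mol, a gap's move one of 0.5 kcal/mol, and eight of ten gaps move by no more than 1.3 kcal/mol; where the gap is called in the gas phase, in 380 pairs, the order holds in the conductor-like model of acetonitrile in 320, turns in 3 and is too close to call in 57; this pair is among those counted.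

As for a further pair of this class, the estimate of the gap in the conductor-like model of acetonitrile is the gap in the gas phase, to within 1.3 kcal/mol in eight cases of ten; against a gap's 0.5 kcal/mol, a barrier's own median move is 1.7 kcal/mol: twice as much or more; these numbers are on the change of medium alone, not on how true the continuum model is.

Here the gap moves by 2.2 kcal/mol, which is beyond the allowance of 1.3 kcal/mol; the fluoro member has the lower barrier in the gas phase and in the conductor-like model of acetonitrile alike: the order holds.

How often such an estimate holds was counted on some computed cases of the class; for further cases it may hold less often.

Outside that comparison, on the same geometries, ωB97M-V/def2-TZVP gives gas-phase barriers of 26.7 kcal/mol for the nitro member and 21.2 kcal/mol for the fluoro member, though it may overshoot there.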